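In `C[CH:9](C)C.C=[C:7]=[N+:1](C)[O-:2]>>C=[C:7]([N:1](C)[OH:2])[C:9](C)(C)C`, C9 carries three methyl groups and H9, and no other hydrogen. C7 stands between a methylene end and N1, with a double bond drawn to each. N1 carries a formal positive charge, a methyl group and O2, which bears a formal negative charge. In the product both formal charges are gone: C9 is the centre of a tert-butyl group bonded to C7, and the former H9 is bonded to O2 in a hydroxyl group. Reading across the arrow, C9-H9 breaks, C9-C7 forms and O2-H9 forms, while N1-C7 drops to a single bond. The methylene end keeps its double bond to C7.

The saddle point of this step and the minima on both sides were optimised at B3LYP-D3(BJ)/def2-SVP, and the other levels are single points on those structures. How high is the barrier at the level of the geometry, and how far does the number differ at each of the other levels? The level is B3LYP-D3(BJ)/def2-SVP in the gas phase and the energies are given in electronic energy, unless something else is named; a barrier is counted from the separated molecules. The step faces a barrier of 32.0 kcal/mol in electronic energy above the separated molecules at B3LYP-D3(BJ)/def2-SVP in the gas phase.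

The next level to take has the same basis set in its name. The single points on the saddle point and the minima yield a barrier of 39.4 kcal/mol in electronic energy above the separated molecules at B3LYP/def2-SVP//B3LYP-D3(BJ)/def2-SVP in the gas phase. In electronic energy in the gas phase, the change from B3LYP-D3(BJ)/def2-SVP to B3LYP/def2-SVP//B3LYP-D3(BJ)/def2-SVP raises the barrier, counted from the separated molecules, by 7.4 kcal/mol.

The remaining level has another name for the method and for the basis set. On the same structures, the single points yield a barrier of 37.9 kcal/mol in electronic energy above the separated molecules at M06-2X/def2-TZVP//B3LYP-D3(BJ)/def2-SVP in the gas phase. In electronic energy in the gas phase, the change from B3LYP-D3(BJ)/def2-SVP to M06-2X/def2-TZVP//B3LYP-D3(BJ)/def2-SVP raises the barrier, counted from the separated molecules, by 5.9 kcal/mol.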